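The reactant `[H]/N=C1\[CH:5]([NH2:1])[C:3]1(C)/[C:7](C)=[N:2]/[H]` is a three-membered carbon ring. One ring carbon carries an exocyclic imine. The second, C5, carries a hydrogen and the amino group whose nitrogen is N1, and H1 is one of the hydrogens on N1. The third, C3, carries a methyl group and the carbon C7, which itself bears a methyl group and is doubly bonded to the imine nitrogen N2. In the product `[H]/N=C(\[CH:5]=[N:1]\[H])[C:3](C)=[C:7](C)[NH2:2]` the ring is gone. The ring bond C3-C5 breaks, N1-H1 breaks, and N2-H1 forms. As drawn, C5-N1 rises to a double bond, C3-C7 rises to a double bond, and C7-N2 drops to a single bond. The reacting atoms H1, N1, C5, C3, C7 and N2 make up a ring of six atoms at the transition state.

From the structures alone, the forecaster reasoned that the lone pair on N1 would support C5 as the ring bond stretches. It reasoned further that electron density released at C3 could spread over the two neighbouring imine units, so that cleavage of the ring bond should be cheap and should come before the hydrogen transfer. The forecaster thought that N2 would become more basic as the ring opens, and it pictured the hydrogen shift as a second stage behind a single saddle. The forecaster expected ring opening and the support from N1 to bring the barrier below that of an ordinary hydrogen-shift fragmentation of this type. The forecaster judged that the step should release much energy, so that the transition state would resemble the reactant.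

For what follows, the level is B3LYP-D3(BJ)/def2-SVP in the gas phase and the energies are given in electronic energy, unless something else is named; a barrier is counted from the minimum at the reactant end of the path. On the bonding measures, by bond order is meant the Wiberg bond order in the IAO basis, by charge the IAO charge.

The place to look near the top of the profile is the ring bond on one side and the two bonds to H1 on the other: 25% into the stretch of the path in which the bonds change, the electronic energy at B3LYP-D3(BJ)/def2-SVP in the gas phase stands at 4.4 kcal/mol above the minimum at the reactant end of the path; N2-H1 is 1.84 Å long (bond order 0.11), N1-H1 is 1.04 Å long (0.79), C3-C5 is 1.97 Å long (0.53). The climb itself comes out as a barrier of 4.4 kcal/mol in electronic energy above the minimum at the reactant end of the path at B3LYP-D3(BJ)/def2-SVP in the gas phase. A single-point evaluation on the same geometries yields a barrier of 8.7 kcal/mol in electronic energy above the minimum at the reactant end of the path at ωB97M-V/def2-TZVP//B3LYP-D3(BJ)/def2-SVP in the gas phase. On the height, the blind forecast of 24.0 kcal/mol for the barrier in electronic energy above the minimum at the reactant end of the path at B3LYP-D3(BJ)/def2-SVP in the gas phase lies 19.6 kcal/mol over the calculated value. Regarding the location of the saddle, the blind forecast that the transition state would be early holds: judged by how far the bond changes have come, the transition state is early.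

Beyond the saddle, the question is where H1 stands between its two nitrogens while C3 and C5 move apart. A point further toward the product end addresses this: 74% into the stretch of the path in which the bonds change, the electronic energy at B3LYP-D3(BJ)/def2-SVP in the gas phase stands at 2.4 kcal/mol above the minimum at the reactant end of the path; N2-H1 is 1.46 Å long (bond order 0.32), N1-H1 is 1.15 Å long (0.59), C3-C5 is 2.27 Å long (0.25). For the two bonds to the migrating hydrogen the calculation finds that along the path N1-H1 and N2-H1 change together. The sequence of ring bond and new bond to hydrogen: the blind forecast that C3-C5 would change before N2-H1 along the path holds: along the path C3-C5 changes before N2-H1. What remains is the form of the profile as a whole. The forecast that the path would run in two stages does not hold: the path runs in one stage.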